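The diene `Cl[C:7]1=[CH:6]C[CH:8]=[CH:9]1` is a five-membered ring that carries a chlorine atom on C7, an inner carbon of the diene unit. C7 is bonded to the terminus C6 and to the other inner carbon C9, and C9 is bonded to the second terminus C8. A methylene group joins C6 and C8 and closes the ring. The partner `C[CH:5]=[O:3]` has a methyl group and a hydrogen on the carbonyl carbon C5, which is doubly bonded to O3. Addition of the carbonyl group across the two termini can go two ways. In the meta paths the new bonds are C6-C5 and C8-O3, written out for the exo meta path as `Cl[C:7]1=[CH:6]C[CH:8]=[CH:9]1.C[CH:5]=[O:3]>>C[C@H:5]1[C@H:6]2C[C@H:8]([CH:9]=[C:7]2Cl)[O:3]1`. In the para paths C8-C5 forms and C6-O3 forms, as in `Cl[C:7]1=[CH:6]C[CH:8]=[CH:9]1.C[CH:5]=[O:3]>>C[C@H:5]1[C@@H:8]2C[C@@H:6]([C:7](Cl)=[CH:9]2)[O:3]1`. In every case C9-C7 rises to a double bond and C6-C7, C8-C9 and C5-O3 drop to single bonds. Each regiochemistry comes in an endo and an exo form, which gives four paths and four bicyclic ethers: `C[C@@H]1O[C@H]2C=C(Cl)[C@@H]1C2`, `C[C@@H]1O[C@H]2C[C@@H]1C=C2Cl`, `C[C@@H]1O[C@@H]2C=C(Cl)[C@H]1C2` and `C[C@H]1O[C@H]2C[C@@H]1C=C2Cl`.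

From the structures alone, the forecaster reasoned that the carbon-carbon bond would form at the terminus with the greater share of the diene's highest filled orbital. It reasoned that the chlorine on C7 would push lone-pair density toward the neighbouring C6, so that C6 should pair with C5. The forecaster expected that this would give the meta paths only a slight advantage. The forecaster thought that the methyl group had no orbital to offer in an endo arrangement and that exo should be the better option in both regiochemistries. It reasoned that the endo meta path would bring the methyl group close to the chlorine, a penalty expected to exceed that in the endo para path. The endo para path was expected to join the poorer regiochemistry with the endo methyl group.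

Before any barrier, the convention: what follows is electronic energy at ωB97M-V/def2-TZVP on geometries from B3LYP-D3(BJ)/def2-SVP in the gas phase wherever nothing else is named, with each barrier counted from the separated molecules. On the order of the four barriers, the blind forecast that the barriers would rise in the order the exo meta path, the exo para path, the endo meta path and the endo para path does not hold: in rising order of the barrier in electronic energy above the separated molecules at ωB97M-V/def2-TZVP//B3LYP-D3(BJ)/def2-SVP in the gas phase: the endo meta path, 20.2 kcal/mol; the exo meta path, 21.4 kcal/mol; the endo para path, 22.7 kcal/mol; the exo para path, 24.1 kcal/mol.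

The geometries of the saddle points come next, where the reacting atoms form a ring of six atoms. The exo meta path shows 1.95 Å for C6-C5 and 2.10 Å for C8-O3 at the transition state of the exo meta path. The endo para path has 1.99 Å for C8-C5 and 2.02 Å for C6-O3 at the transition state of the endo para path. For the endo meta path the optimised structure has 1.97 Å for C6-C5 and 2.05 Å for C8-O3 at the transition state of the endo meta path, and the exo para path shows 1.99 Å for C8-C5 and 2.05 Å for C6-O3 at the transition state of the exo para path. As to where these points lie along the paths, the transition state is central in all four paths. For the progress of the bonds and for charges, by bond order is meant the Wiberg bond order in the IAO basis, by charge the IAO charge, at B3LYP-D3(BJ)/def2-SVP. In the two meta paths, at the transition state of the exo meta path, C6-C5 is further along than C8-O3, and at the transition state of the endo meta path, C6-C5 is further along than C8-O3. The carbonyl oxygen carries a charge of -0.49 e on O3 at the transition state of the exo meta path, beside a charge of -0.47 e on O3 at the transition state of the endo meta path.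

The product side differs as follows: in rising order of the reaction energy in electronic energy between the separate, relaxed molecules of the two sides at ωB97M-V/def2-TZVP//B3LYP-D3(BJ)/def2-SVP in the gas phase: the endo meta path, -12.0 kcal/mol, and the exo meta path, -11.6 kcal/mol, and the endo para path, -11.2 kcal/mol, and the exo para path, -11.0 kcal/mol, about the same. Across the series the calculation finds a range of 3.9 kcal/mol between the lowest and the highest value of the barrier in electronic energy above the separated molecules at ωB97M-V/def2-TZVP//B3LYP-D3(BJ)/def2-SVP in the gas phase in the series. Between the regiochemistries, the barrier in electronic energy above the separated molecules at ωB97M-V/def2-TZVP//B3LYP-D3(BJ)/def2-SVP in the gas phase of the endo para path lies 2.5 kcal/mol above that of the endo meta path. Within the meta pair, the barrier in electronic energy above the separated molecules at ωB97M-V/def2-TZVP//B3LYP-D3(BJ)/def2-SVP in the gas phase of the endo meta path lies 1.2 kcal/mol below that of the exo meta path. The verdict is that the endo meta path is favoured over the exo meta path, of the paths computed.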